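`Cl/[CH:8]=[CH:5]/[CH:7]=[CH2:3].FC(F)[CH:1]=[O:2]`

Look first at what sits on the reacting atoms. In the diene, C8 carries a chlorine and C3 is a bare methylene end; in the aldehyde, C1 carries the difluoromethyl group and a double bond to O2. Written out, the reaction is `Cl/[CH:8]=[CH:5]/[CH:7]=[CH2:3].FC(F)[CH:1]=[O:2]>>FC(F)[C@@H:1]1[CH2:3][CH:7]=[CH:5][C@@H:8](Cl)[O:2]1`. As drawn, from left to right, this step is a hetero-Diels-Alder reaction of a diene with a heterodienophile.

Which bonds change? You can read that off the drawing: C3-C1 and C8-O2 are new bonds, C7-C5 rises to a double bond, and C3-C7, C5-C8 and C1-O2 each drop to a single bond. The product ring holds six atoms: C1, C3, C7, C5, C8 and O2.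

What would you expect from these structures alone? The forecaster reasoned that the difluoromethyl group pulled electron density off C1. It also expected the two molecules to distort and lose translational freedom on the way to the saddle point. For the overall energy, the forecaster reasoned that three pi bonds would be traded for two sigma bonds and a new carbon-carbon pi bond. It expected the strong carbon-oxygen sigma bond to make the step release energy. It also expected the strong carbonyl pi bond to keep that release below the release of an all-carbon version.

Now let us fix our terms: unless the sentence names something else, read every energy as electronic energy at ωB97M-V/def2-TZVP on geometries from B3LYP-D3(BJ)/def2-SVP in the gas phase and every barrier as measured from the separated molecules. How high is the climb? The calculation finds an 18.7 kcal/mol barrier in electronic energy above the separated molecules at ωB97M-V/def2-TZVP//B3LYP-D3(BJ)/def2-SVP in the gas phase. The blind forecast of 23.0 kcal/mol for the barrier in electronic energy above the separated molecules at ωB97M-V/def2-TZVP//B3LYP-D3(BJ)/def2-SVP in the gas phase lies 4.3 kcal/mol over the calculated value.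

Now walk through the kinds of energy. The next rung holds a 20.9 kcal/mol barrier in electronic energy with zero-point energy above the separated molecules at ωB97M-V/def2-TZVP//B3LYP-D3(BJ)/def2-SVP in the gas phase. Enthalpy brings a 19.8 kcal/mol barrier in enthalpy above the separated molecules at ωB97M-V/def2-TZVP//B3LYP-D3(BJ)/def2-SVP in the gas phase. And free energy? There you meet a 34.5 kcal/mol barrier in free energy (harmonic, 1 atm) above the separated molecules at ωB97M-V/def2-TZVP//B3LYP-D3(BJ)/def2-SVP in the gas phase. Changing the treatment of the low modes gives a 34.9 kcal/mol barrier in free energy (low modes after Grimme, 1 atm) above the separated molecules at ωB97M-V/def2-TZVP//B3LYP-D3(BJ)/def2-SVP in the gas phase.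

The standard state of a free energy for dissolved molecules is the agreed reference concentration at which every species is counted. On that footing you find a 32.6 kcal/mol barrier in free energy (harmonic, 1 M) above the separated molecules at ωB97M-V/def2-TZVP//B3LYP-D3(BJ)/def2-SVP in the gas phase. Pair it with the Grimme treatment and you reach a 33.0 kcal/mol barrier in free energy (low modes after Grimme, 1 M) above the separated molecules at ωB97M-V/def2-TZVP//B3LYP-D3(BJ)/def2-SVP in the gas phase.

Where does the step lead? The path ends with a reaction energy of -38.6 kcal/mol in electronic energy between the minima at the two ends of the path at ωB97M-V/def2-TZVP//B3LYP-D3(BJ)/def2-SVP in the gas phase. You also meet a reaction energy of -36.1 kcal/mol in electronic energy between the minima at the two ends of the path at B3LYP-D3(BJ)/def2-SVP in the gas phase. Last comes a reaction energy of -38.5 kcal/mol in electronic energy between the separate, relaxed molecules of the two sides at ωB97M-V/def2-TZVP//B3LYP-D3(BJ)/def2-SVP in the gas phase. The blind forecast of -21.0 kcal/mol for the reaction energy in electronic energy between the separate, relaxed molecules of the two sides at ωB97M-V/def2-TZVP//B3LYP-D3(BJ)/def2-SVP in the gas phase lies 17.5 kcal/mol over the calculated value.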